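A: Start with the reactant, `CO[C:7](=[CH2:8])[O:4][CH2:6][C:9](c1cc(F)cc(F)c1)=[CH2:5]`. C7 bears a methoxy group and O4, and a double bond joins it to C8, a bare methylene end. O4 is joined to C6, a second methylene carbon. C6 is bonded to C9, which carries a difluorophenyl ring and a double bond to C5, the third methylene carbon.

B: So C8 and C5 carry nothing but hydrogens?

A: Right. Both ends that must meet are methylene carbons. The aryl ring sits on C9, next to both C5 and C6, and the methoxy group sits on C7, next to C8 and O4.

B: And what has to happen to this molecule?

A: The drawn change is `CO[C:7](=[CH2:8])[O:4][CH2:6][C:9](c1cc(F)cc(F)c1)=[CH2:5]>>CO[C:7]([CH2:8][CH2:5][C:9](c1cc(F)cc(F)c1)=[CH2:6])=[O:4]`. C8-C5 is the new bond, and O4-C6 breaks. C7-O4 rises to a double bond and C6-C9 rises to a double bond, while C8-C7 drops to a single bond and C9-C5 drops to a single bond. Out comes `C=C(CCC(=O)OC)c1cc(F)cc(F)c1`, a methyl ester whose chain ends in a methylene group on the aryl-bearing carbon.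

B: Where is the fork, if both routes share those bonds?

A: It lies in the shape. On each path the reacting atoms C8, C7, O4, C6, C9 and C5 form a ring of six atoms at the transition state. One path goes by a chair, the other by a boat. In the chair, the six atoms lie roughly as in the chair form of cyclohexane; in the boat, roughly as in its boat form.

B: What could one have said from the structures alone?

A: The forecaster reasoned that a chair would keep the two ends of the ring staggered. It thought that a boat would bring eclipsing and contacts across the ring. The forecaster expected that the boat would push the aryl ring on C9 closer to the part around C7 and C8. It reasoned that the chair would hold that ring clear of such contact. The forecaster expected that the chair path would have the lower barrier. The forecaster guessed a definite size for the gap between the two barriers as well. For the energies, unless something else is named, an energy here is an electronic energy at ωB97M-V/def2-TZVP on geometries from B3LYP-D3(BJ)/def2-SVP in the gas phase, and a barrier is counted from the reactant at its lowest located minimum. The blind forecast that the chair path would have the lower barrier holds: the barrier in electronic energy above the reactant at its lowest located minimum at ωB97M-V/def2-TZVP//B3LYP-D3(BJ)/def2-SVP in the gas phase on the boat path, 27.2 kcal/mol, is higher than that on the chair path, 24.2 kcal/mol.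

B: And the size of the gap?

A: The blind forecast of 6.0 kcal/mol for the gap by which the chair path would lie below the other, both barriers taken in electronic energy above the reactant at its lowest located minimum at ωB97M-V/def2-TZVP//B3LYP-D3(BJ)/def2-SVP in the gas phase, came out 3.0 kcal/mol too large.

B: How do the two paths stand in the calculation, then?

A: The barrier in electronic energy above the reactant at its lowest located minimum at ωB97M-V/def2-TZVP//B3LYP-D3(BJ)/def2-SVP in the gas phase of the chair path lies 3.0 kcal/mol below that of the boat path. The chair path is favoured over the boat path, of the paths computed.

B: What of the bonds at the two saddle points?

A: Bond orders are Wiberg bond orders in the IAO basis, at B3LYP-D3(BJ)/def2-SVP. Along the reaction coordinate, the transition state is early in both paths. The two paths are about the same in the mean share of their change in bond order that the two forming and breaking bonds have made, the share of its change in bond order that C8-C5 has made, the share of its change in bond order that O4-C6 has made and the synchronicity, all at the transition state.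

B: And the energy change of the whole step on each path?

A: The reaction energy in electronic energy between the separate, relaxed molecules of the two sides at ωB97M-V/def2-TZVP//B3LYP-D3(BJ)/def2-SVP in the gas phase on the boat path, -36.4 kcal/mol, and that on the chair path, -36.6 kcal/mol, are about the same.

B: Last, the barriers from the method that supplied the geometries?

A: The barrier in electronic energy above the reactant at its lowest located minimum at B3LYP-D3(BJ)/def2-SVP in the gas phase on the boat path, 22.1 kcal/mol, is higher than that on the chair path, 20.7 kcal/mol.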